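`C[CH:2](C)[C:7](=O)/[C:6](N)=[CH:9]/N`

Which bonds have to be made and broken among C2, C6, C7 and C9 in `C[CH:2](C)[C:7](=O)/[C:6](N)=[CH:9]/N>>C[CH:2](C)[C:6]1(N)[C:7](=O)[CH:9]1N`? In this step two carbon-carbon bonds form, a carbon-carbon bond breaks and a carbon-carbon double bond becomes a single bond; the steps of its class, steps that start from one molecule, taken from a public data set and computed anew, all share this pattern of bonds between the same elements. In the steps of one class the same bonds change and the same ones share an atom; the members have at most 10 non-hydrogen atoms.

What is the reactant? It is an open-chain ketone with nine non-hydrogen atoms. The carbonyl carbon C7 is joined on one side to C2, the central carbon of an isopropyl group, and on the other side to C6. C6 bears an amino group and is double-bonded to C9. C9 bears a second amino group and one hydrogen.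

Which atoms change their partners? C2-C7 breaks, and C2-C6 forms, which puts the isopropyl group on the neighbouring carbon. C7-C9 forms as the second new bond. C6-C9 drops to a single bond.

What is new in the product? It is an isomer of the reactant, a cyclopropanone, in which C6, C7 and C9 make up a three-membered ring. C6 now bears the isopropyl group and the amino group beside its two ring bonds. C7 is the ring carbonyl carbon, and C9 is a ring carbon with an amino group and a hydrogen.

In this class one molecule passes through the saddle point; level, geometries and harmonic frequencies: B3LYP-D3(BJ)/def2-SVP, gas phase; both barriers count from the minimum at the reactant end of the path. To the electronic barrier is added the change in zero-point energy, the energy that a molecule's vibrations keep even at absolute zero. This step's barrier: 90.4 kcal/mol in electronic energy, 87.7 kcal/mol with zero-point energy; the correction is -2.7 kcal/mol. -2.0 kcal/mol is the median correction over 257 of the class's steps, and -3.1 kcal/mol to -1.3 kcal/mol holds four in five of them; the step told here lies inside that range. With only the electronic barrier of a further step in hand: take off 2.0 kcal/mol, keep 1.1 kcal/mol as margin; at least four of five counted steps lay inside. 90.4 kcal/mol less 2.0 kcal/mol leaves 88.4 kcal/mol; computed: 87.7 kcal/mol; the gap, 0.7 kcal/mol, lies inside the margin.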